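Faced with `C[CH:9]=[CH2:8].O/[N:1]=[CH:6]\[NH2:2]>>[H]/[N:2]=[CH:6]\[N:1](O)[CH:9](C)[CH3:8]`, the forecaster thought of a cyclic group transfer. What can be read off the drawing? C8-H2 and C9-N1 form, N2-H2 breaks, C6-N2 rises to a double bond, and N1-C6 and C9-C8 drop to single bonds. Partner A is `[NH2:2]/[CH:6]=[N:1]\O`, which bears N1, N2, H2 and C6, and partner B is `[CH2:8]=[CH:9]C`, which bears C8 and C9. The reacting atoms H2, N2, C6, N1, C9 and C8 make up a ring of six atoms at the transition state.

What could be said about the height of the barrier from the drawing alone? The forecaster reasoned that the strong N2-H2 bond and an alkene with no polarizing substituent would make the addition demanding. It reasoned that the hydroxyl on N1 and the methyl on C9 would lower the barrier a little. And what of the geometry? The forecaster assumed that a hydrogen transfer of this kind would be advanced at the saddle point. It thought that the heavier atoms of C9-N1 would make that bond form more slowly along the path. The forecaster concluded that the transition state would be central.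

Each of these claims needs its own test, and the height comes up for testing ahead of the rest. Before any figure can mean something, its terms must be fixed: barriers are counted from the separated molecules; unless something else is named they are given in electronic energy, in the gas phase, at ωB97M-V/def2-TZVP//B3LYP-D3(BJ)/def2-SVP. One figure for the climb comes from the density functional used for the geometry, a 36.6 kcal/mol barrier in electronic energy above the separated molecules at B3LYP-D3(BJ)/def2-SVP in the gas phase. The figure to test is a 44.9 kcal/mol barrier in electronic energy above the separated molecules at ωB97M-V/def2-TZVP//B3LYP-D3(BJ)/def2-SVP in the gas phase. The blind forecast of 39.0 kcal/mol for the barrier in electronic energy above the separated molecules at ωB97M-V/def2-TZVP//B3LYP-D3(BJ)/def2-SVP in the gas phase was 5.9 kcal/mol too low.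

Is there one barrier on this path, or several? The path runs in one stage. What kind of point stands at its top? The structure there has a single imaginary frequency of 980i cm-1. Which motions make up that mode? N2-H2 makes up 53% of the stretching of the three forming and breaking bonds in the imaginary mode, C8-H2 makes up 45% of the stretching of the three forming and breaking bonds in the imaginary mode, and C9-N1 makes up 2% of the stretching of the three forming and breaking bonds in the imaginary mode.

Where does the energy of the climb go? The electronic distortion energy of partner A at B3LYP-D3(BJ)/def2-SVP in the gas phase, 59.8 kcal/mol, is larger than that of partner B, 12.8 kcal/mol. Against that cost stands an electronic interaction energy of -36.1 kcal/mol between the two distorted partners at the transition state at B3LYP-D3(BJ)/def2-SVP in the gas phase.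

Now the lengths, beginning with the bond that must break. The donor side starts from N2-H2 measuring 1.01 Å at the reactant end of the path and reaches N2-H2 measuring 1.47 Å at the transition state. How close has H2 come to its new carbon? The optimised structure has C8-H2 measuring 1.29 Å, and the path ends with C8-H2 measuring 1.10 Å at the product end of the path. The blind forecast of 1.45 Å for C8-H2 at the transition state was 0.16 Å too long. And the contact between the heavy atoms? The saddle point holds C9-N1 measuring 2.35 Å, and the path ends with C9-N1 measuring 1.48 Å at the product end of the path. The blind forecast of 2.05 Å for C9-N1 at the transition state was 0.30 Å too short.

Lengths alone leave open how much of each bond has been made or lost, so a second measure is needed. The bond orders are of Wiberg's kind, in the IAO basis and the charges are IAO charges, at B3LYP-D3(BJ)/def2-SVP. How much charge has crossed between the partners? Partner B has given up 0.08 e of charge at the transition state, and partner A has taken up 0.08 e of charge at the transition state. What do the bonds themselves report? C8-H2 has covered 58% of the way to its product bond order at the transition state, C9-N1 has covered 30% of the way to its product bond order, and N2-H2 has covered 65% of the way to its product bond order. The three forming and breaking bonds have made 51% of their change in bond order on average. On the look of the transition state: the blind forecast that the transition state would be central holds: the saddle point is central.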